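As drawn, `Br[c:1]1[cH:7][cH:4]o[cH:8]1.C1CC[C:3](=[S:9])CC1>>Br[C:1]1=[CH:7][C@@H:4]2O[C@H:8]1[C:3]1(CCCCC1)[S:9]2` calls for two new bonds, C8-C3 and C4-S9, and no bond between two atoms is lost outright. C3-S9 drops to a single bond. In the ring, C8-C1 drops to a single bond, C7-C4 drops to a single bond and C1-C7 rises to a double bond. C8 and C4 are the carbons on either side of the ring oxygen, C3 and S9 are the two ends of the thiocarbonyl group, and the bromine stays on C1. In the product, C8 and C4 are joined through the oxygen on one side and through C3 and S9 on the other.

As drawn, from left to right, this step is a hetero-Diels-Alder reaction of a diene with a thiocarbonyl compound.

How high is the saddle point between these two ends? In which kind of energy is that height quoted, and from which zero is it counted? A single saddle point carries several correct answers, and each has to be named with its terms. In what follows, unless something else is named, barriers are counted from the separated molecules and given in electronic energy, in the gas phase, at ωB97M-V/def2-TZVP//B3LYP-D3(BJ)/def2-SVP. On that convention the calculation places the saddle point at a barrier of 11.7 kcal/mol above the separated molecules, in electronic energy at ωB97M-V/def2-TZVP//B3LYP-D3(BJ)/def2-SVP in the gas phase.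

What happens once the vibrations of the molecules and of the saddle point enter the count? Next on the ladder of energies comes a barrier of 12.8 kcal/mol above the separated molecules, in electronic energy with zero-point energy at ωB97M-V/def2-TZVP//B3LYP-D3(BJ)/def2-SVP in the gas phase. And once the count turns to heat content? The ladder continues with a barrier of 12.3 kcal/mol above the separated molecules, in enthalpy at ωB97M-V/def2-TZVP//B3LYP-D3(BJ)/def2-SVP in the gas phase. What of free energy? The computed value is a barrier of 26.8 kcal/mol above the separated molecules, in free energy (harmonic, 1 atm) at ωB97M-V/def2-TZVP//B3LYP-D3(BJ)/def2-SVP in the gas phase. How much hangs on the treatment of the low modes? The calculation arrives at a barrier of 27.2 kcal/mol above the separated molecules, in free energy (low modes after Grimme, 1 atm) at ωB97M-V/def2-TZVP//B3LYP-D3(BJ)/def2-SVP in the gas phase.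

The standard state of a free energy is the reference concentration at which every dissolved species is taken to be present. With the molar reference, the harmonic treatment yields a barrier of 24.9 kcal/mol above the separated molecules, in free energy (harmonic, 1 M) at ωB97M-V/def2-TZVP//B3LYP-D3(BJ)/def2-SVP in the gas phase. The treatment after Grimme yields a barrier of 25.3 kcal/mol above the separated molecules, in free energy (low modes after Grimme, 1 M) at ωB97M-V/def2-TZVP//B3LYP-D3(BJ)/def2-SVP in the gas phase.

Up to here every count has started from the separated molecules. The two partners also form a complex, and that minimum is a starting point of its own. From this zero the saddle point stands at a barrier of 16.3 kcal/mol above the complex of the two partners, in electronic energy at ωB97M-V/def2-TZVP//B3LYP-D3(BJ)/def2-SVP in the gas phase. The free energy on the same zero comes out as a barrier of 18.7 kcal/mol above the complex of the two partners, in free energy (low modes after Grimme, 1 atm) at ωB97M-V/def2-TZVP//B3LYP-D3(BJ)/def2-SVP in the gas phase. How far apart do the two zeros lie? Counted from the complex of the two partners the barrier in electronic energy at B3LYP-D3(BJ)/def2-SVP in the gas phase is 6.5 kcal/mol higher than counted from the separated molecules. One caution: in a basis of this size each partner borrows the other's basis functions once the two are close, which lowers the complex and the transition state by a few kcal/mol against the separated molecules (basis-set superposition).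

Where does the step lead? The path shows a reaction energy of -10.8 kcal/mol between the minima at the two ends of the path, in electronic energy at ωB97M-V/def2-TZVP//B3LYP-D3(BJ)/def2-SVP in the gas phase. The same path shows a reaction energy of -5.8 kcal/mol between the minima at the two ends of the path, in electronic energy at B3LYP-D3(BJ)/def2-SVP in the gas phase.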